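The bonds to be made and broken are read from `CC[N:3](/[CH:6]=[N:8]/C(F)F)[C:2](C)=O>>CC/[N:3]=[CH:6]/[N:8](C(F)F)[C:2](C)=O`: C2-N8 forms and C2-N3 breaks. As drawn, from left to right, this step is a 1,3-shift of an acyl group between the two nitrogens of an amidine. The reactant `CC[N:3](/[CH:6]=[N:8]/C(F)F)[C:2](C)=O` has one carbon between its two nitrogens. That carbon, C6, bears one hydrogen, a single bond to N3 and a double bond to N8. N3 carries three substituents: C6, an ethyl group and the acetyl group, whose carbonyl carbon C2 bears a methyl group and the carbonyl oxygen. N8 carries C6 and a difluoromethyl group, whose one carbon holds two fluorines and one hydrogen. In the product `CC/[N:3]=[CH:6]/[N:8]([C:2](C)=O)C(F)F` the acetyl group stands on N8, beside the difluoromethyl group. C6-N8 drops to a single bond, and N3-C6 rises to a double bond. N3 now bears the ethyl group and C6, with no acyl group on it, and N8 has three substituents. In this class one molecule passes through the saddle point; its barriers here are measured from the reactant at its lowest located minimum, at B3LYP-D3(BJ)/def2-SVP, gas phase, on that level's own geometries and harmonic frequencies. The energy that vibrations keep at absolute zero, the zero-point energy, differs between starting point and saddle point: that difference is added to the electronic barrier. A correction of -2.3 kcal/mol leads from this step's barrier of 41.5 kcal/mol in electronic energy to 39.2 kcal/mol with zero-point energy. With 86 of the class's steps counted the median correction is -1.8 kcal/mol; four in five range from -2.1 kcal/mol to -1.4 kcal/mol; the step told here lies under that range. For a further step of the class: its electronic barrier less 1.8 kcal/mol, margin 0.4 kcal/mol: enough in at least four of five counted steps. Checked on this step itself: 39.7 kcal/mol from the rule, 39.2 kcal/mol from the calculation, a distance of 0.5 kcal/mol, outside the margin.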